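In the reaction `CC(=O)OC[N+:9]([BH3-:8])=[CH2:5]>>CC(=O)OC[N:9]([BH2:8])[CH3:5]`, the nitrogen N9 stands between the two reacting atoms: it is bonded to the boron B8 and to the carbon C5, and its remaining substituent is a methylene group that links it to the oxygen of an acetate ester. As drawn, from left to right, this step is a hydride shift from boron to carbon in the Lewis adduct of a borane and an imine. The step starts from the Lewis adduct of the borane and the imine, and the B-N bond stays; the saddle point and the path are computed here for that adduct alone, in the gas phase. On the reactant side, `[BH3-:8][N+:9](=[CH2:5])COC(C)=O`, N9 bears a formal positive charge and a double bond to C5, a terminal methylene carbon with two hydrogens. B8 bears a formal negative charge and three hydrogens, H8 among them. On the product side, `[BH2:8][N:9]([CH3:5])COC(C)=O`, no atom carries a formal charge, and the nitrogen bears a methyl group and a boron with two hydrogens. H8-C5 is the new bond, and C5 is now the methyl carbon. B8-H8 is lost, and B8 has three bonds in the product. C5-N9 drops to a single bond. By reaction energy is meant the difference between the reactant and the product, each at its lowest located minimum; one set of geometries, optimised at B3LYP-D3(BJ)/def2-SVP, serves both levels; electronic energies in the gas phase are used throughout. This step's reaction energy reads -32.9 kcal/mol at B3LYP-D3(BJ)/def2-SVP and -31.9 kcal/mol at B3LYP-D3(BJ)/def2-TZVP; the shift is +1.0 kcal/mol. For this class (90 counted steps), the median shift is +1.3 kcal/mol and eight of ten fall between +0.9 kcal/mol and +1.6 kcal/mol; this step, one of those counted, lies inside that span. As to a further step of the class, the reaction energy at B3LYP-D3(BJ)/def2-TZVP is estimated as the one at B3LYP-D3(BJ)/def2-SVP plus 1.3 kcal/mol, allowing 0.4 kcal/mol (how far that span reaches from its median); the margin tells how well the one level can stand in for the other in this class, not how accurate either is. This step by the rule: -32.9 kcal/mol plus 1.3 kcal/mol comes to -31.6 kcal/mol, against -31.9 kcal/mol at B3LYP-D3(BJ)/def2-TZVP; the two values lie 0.3 kcal/mol apart, inside the margin.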